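I start where the forecaster started. The forecaster thought of the step as a charged three-atom unit inserting into a plain carbon-hydrogen bond of an alkane. The forecaster reasoned that the alkane would offer no electronic help, since its carbon-hydrogen bond was thought to be strong and nonpolar. The only push, it reasoned, should come from the charge-separated unit itself, which would want to collapse into ordinary single bonds. The forecaster argued that this collapse should pull the saddle point toward the reactant side somewhat, but it reasoned that moving a hydrogen from an alkane to a nitrogen of no special basicity would still cost a great deal. The forecaster thought the demand of closing the carbon-carbon bond in the same step would add to that cost. The barrier was therefore expected to be high. For the geometry, the forecaster pictured the hydrogen roughly midway in flight, with both bonds to it expected to be stretched. The saddle point as a whole was guessed to be central.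

Now I go through it myself. I write the reaction down: `C/[N:7]=[O+:6]\[CH-:4]O.C[CH3:2]>>C[NH:7][O:6][CH:4](O)[CH2:2]C`. I name the players before anything else: partner A is `C/[N:7]=[O+:6]\[CH-:4]O`, which bears C4, O6 and N7, and partner B is `C[CH3:2]`, which bears C2 and H2. What has to happen? C2-H2 breaks. N7-H2 forms. C4-C2 forms. I count the atoms of the loop: C4, O6, N7, H2, C2. That is a ring of five atoms. The product is `CCC(O)ONC`, with the hydrogen on nitrogen and an ethyl group on the carbon that bears the hydroxyl group.

I ask about the course of the path. The calculation finds that the path has a single stage. I commit to that and look at the hydrogen. As for its two bonds, along the path C2-H2 and N7-H2 change together.

Next the geometry at the top. How long are the three changing bonds there? The calculation gives C4-C2 at 2.37 Å and N7-H2 at 1.39 Å and C2-H2 at 1.32 Å at the transition state. I want reference points for the hydrogen. The bond it leaves starts from a C2-H2 distance of 1.10 Å at the reactant end of the path. The bond it makes ends at an N7-H2 distance of 1.02 Å at the product end of the path. The carbon-carbon bond ends at a C4-C2 distance of 1.54 Å.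

Lengths are one measure. I also want bond orders, and I fix the terms: by bond order is meant the Wiberg bond order in the IAO basis, by charge the IAO charge, at B3LYP-D3(BJ)/def2-SVP. For the hydrogen, the calculation gives a C2-H2 bond order of 0.54 at the transition state and an N7-H2 bond order of 0.39. For the carbon pair it gives a C4-C2 bond order of 0.28. How far has the whole change gone? In the calculation, the three forming and breaking bonds have made 38% of their change in bond order on average.

Does charge move between the two molecules? In the calculation, partner A has given up 0.03 e of charge at the transition state.

Now the height. I settle the convention: barriers are counted from the separated molecules; unless something else is named they are given in electronic energy, in the gas phase, at ωB97M-V/def2-TZVP//B3LYP-D3(BJ)/def2-SVP. The calculation gives a 21.8 kcal/mol barrier in electronic energy above the separated molecules at ωB97M-V/def2-TZVP//B3LYP-D3(BJ)/def2-SVP in the gas phase. What does that height consist of? By the calculation, the 25.3 kcal/mol of electronic energy to distort partner A, the 20.8 kcal/mol of electronic energy to distort partner B and the electronic interaction energy of -25.1 kcal/mol between them add up to the barrier of 21.0 kcal/mol in electronic energy above the separated molecules at B3LYP-D3(BJ)/def2-SVP in the gas phase.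

I take the verdicts one at a time. On the N7-H2 length: the blind forecast of 1.30 Å for N7-H2 at the transition state came out 0.09 Å too short, which counts as a hit. On the C2-H2 length: the forecast of 1.38 Å for C2-H2 came out 0.06 Å too long, which counts as a hit. On the place of the saddle point along the path: the blind forecast that the transition state would be central does not hold: the transition state is early. On the barrier: the blind forecast of 38.0 kcal/mol for the barrier in electronic energy above the separated molecules at ωB97M-V/def2-TZVP//B3LYP-D3(BJ)/def2-SVP in the gas phase came out 16.2 kcal/mol too high.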